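What can be read off the drawing before any energy is known? In the nitrone `C/[CH:6]=[N+:1](/C)[O-:2]`, C6 carries a methyl group and a hydrogen, N1 carries a methyl group and the positive charge, and O2 carries the negative charge. In cyclopropene `C1[CH:9]=[CH:7]1`, C7 and C9 are joined by a double bond and share one methylene neighbour inside a three-membered ring. The new bonds are C6-C9, which forms, and O2-C7, which forms. C6-N1 drops to a single bond and C9-C7 drops to a single bond. The product `C[C@@H:6]1[N:1](C)[O:2][C@H:7]2C[C@@H:9]12` has a five-membered ring fused to the surviving three-membered ring. At the transition state the reacting atoms form a ring of five atoms, and its shape is endo.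

How high is the climb, judged from the structures alone? The forecaster reasoned that a double bond inside so small a ring is weak and high in energy. It reasoned that saturating C7 and C9 would relieve the ring, so the alkene should be an eager partner and the barrier should be low. The two methyl groups were expected to add only a small resistance. The same relief was expected to come on top of what an ordinary alkene would release.

A barrier needs a convention to be a number: barriers are counted from the separated molecules; unless something else is named they are given in electronic energy, in the gas phase, at ωB97M-V/def2-TZVP//B3LYP-D3(BJ)/def2-SVP. For this saddle point the calculation gives a 9.4 kcal/mol barrier in electronic energy above the separated molecules at ωB97M-V/def2-TZVP//B3LYP-D3(BJ)/def2-SVP in the gas phase. The blind forecast of 8.0 kcal/mol for the barrier in electronic energy above the separated molecules at ωB97M-V/def2-TZVP//B3LYP-D3(BJ)/def2-SVP in the gas phase lies 1.4 kcal/mol under the calculated value and counts as a hit. What of the energy between the two sides? It comes out as a -55.3 kcal/mol reaction energy in electronic energy between the separate, relaxed molecules of the two sides at ωB97M-V/def2-TZVP//B3LYP-D3(BJ)/def2-SVP in the gas phase. On this quantity, the blind forecast of -58.0 kcal/mol for the reaction energy in electronic energy between the separate, relaxed molecules of the two sides at ωB97M-V/def2-TZVP//B3LYP-D3(BJ)/def2-SVP in the gas phase lies 2.7 kcal/mol under the calculated value.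

What does the same saddle point give at other levels? Here, with the saddle point and the minima on both sides kept as optimised at B3LYP-D3(BJ)/def2-SVP, the barrier in electronic energy above the separated molecules in the gas phase comes to 4.3 kcal/mol at B3LYP-D3(BJ)/def2-SVP, 10.0 kcal/mol at M06-2X/def2-TZVP, 6.9 kcal/mol at ωB97X-D/def2-SVP, 11.2 kcal/mol at ωB97X-D/def2-TZVP and 9.4 kcal/mol at ωB97M-V/def2-TZVP. Stated as shifts, in electronic energy in the gas phase, the change from B3LYP-D3(BJ)/def2-SVP to ωB97X-D/def2-SVP//B3LYP-D3(BJ)/def2-SVP raises the barrier, counted from the separated molecules, by 2.5 kcal/mol. Likewise, in electronic energy in the gas phase, the change from B3LYP-D3(BJ)/def2-SVP to M06-2X/def2-TZVP//B3LYP-D3(BJ)/def2-SVP raises the barrier, counted from the separated molecules, by 5.6 kcal/mol. Finally among the levels, in electronic energy in the gas phase, the change from B3LYP-D3(BJ)/def2-SVP to ωB97X-D/def2-TZVP//B3LYP-D3(BJ)/def2-SVP raises the barrier, counted from the separated molecules, by 6.9 kcal/mol.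

And what does a surrounding medium do? For the first medium, going from the gas phase to a conductor-like polarizable continuum model of toluene at B3LYP-D3(BJ)/def2-SVP, in electronic energy, raises the barrier, counted from the separated molecules, by 1.4 kcal/mol. For the second, going from the gas phase to a conductor-like polarizable continuum model of acetonitrile at B3LYP-D3(BJ)/def2-SVP, in electronic energy, raises the barrier, counted from the separated molecules, by 2.6 kcal/mol.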